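Which bonds have to be made and broken, atom by atom, in `C1CC1[CH2:8][OH:4].CC/[CH:2]=[N:7]/C>>C1CC1[CH:8]=[O:4].CC[CH2:2][NH:7]C`? Two bonds break, H8-C8 and O4-H4, and two form, H8-C2 and H4-N7.

The step drawn here, read from left to right, is an uncatalysed transfer of two hydrogens from an alcohol to an imine.

Where do the two hydrogens start? In the alcohol, C8 stands between a three-membered carbon ring and O4. C8 carries H8 and one further hydrogen, and O4 carries H4.

Where do they arrive? In the imine, C2 is doubly bonded to N7, C2 bears an ethyl group and one hydrogen, and N7 bears a methyl group. H8 passes from C8 to C2, and H4 passes from O4 to N7.

What do the heavy atoms become? C8-O4 rises to a double bond in the aldehyde `[O:4]=[CH:8]C1CC1`, where C8 keeps one hydrogen. C2-N7 drops to a single bond in the amine `CC[CH2:2][NH:7]C`, where C2 carries the former H8 as well as its original hydrogen and N7 carries the former H4 as well as its methyl group.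

Barriers are heights above the separated molecules; barriers are told in electronic energy, at B3LYP-D3(BJ)/def2-SVP; nothing was optimised in a solvent model: the gas-phase geometries are kept, and the energy in such a model is computed on them as they are. This step has a barrier of 19.5 kcal/mol in the gas phase and one of 19.8 kcal/mol in a conductor-like polarizable continuum model of toluene: a change of +0.3 kcal/mol. Across the 167 steps counted in this class, the shift of the barrier has +0.8 kcal/mol as its median and +0.4 kcal/mol to +1.1 kcal/mol as the span of eight in ten; this step is one of the counted; it lies below that span. If a further step of this class is in question, its barrier in the gas phase plus 0.8 kcal/mol stands for the one in the conductor-like model of toluene; the margin on that is 0.4 kcal/mol (so far does the span reach from its median); the margin speaks of the shift alone and leaves open whether the continuum model is right. This step's barrier by the rule is 19.5 kcal/mol plus 0.8 kcal/mol, which is 20.3 kcal/mol; computed in the conductor-like model of toluene, the barrier is 19.8 kcal/mol; the two lie 0.5 kcal/mol apart, outside the margin; had nothing been added, only 0.3 kcal/mol would lie between the two: this step is served better without the rule. B3LYP-D3(BJ)/def2-SVP puts this step's gas-phase barrier too low: on the same geometries ωB97M-V/def2-TZVP gives 29.2 kcal/mol.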